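`c1(sc(F)cn1)N[C:4](=O)[C:7]1([CH2:2][CH2:8][CH2:6][CH2:1][CH2:5]1)[c:3]1ccc(Cl)cc1`

Two groups share a single ring carbon here. C7 carries the amide carbonyl carbon C4, whose nitrogen leads out to a thiazole ring with fluorine on the carbon beside sulfur, and it also carries C3, the attachment carbon of a benzene ring with chlorine at the opposite end. Here is the compound: `c1(sc(F)cn1)N[C:4](=O)[C:7]1([CH2:2][CH2:8][CH2:6][CH2:1][CH2:5]1)[c:3]1ccc(Cl)cc1`.

No bond forms or breaks: this is a cyclohexane ring moving out of its chair.

The ring runs C7-C5-C1-C6-C8-C2 and joins back onto C7. C5 and C2 flank the substituted carbon, C1 and C8 come next, and C6 sits across the ring from C7. Every ring atom apart from C7 is a plain methylene, and C7 has four carbon neighbours and no hydrogen. The amide, the thiazole and the chlorinated benzene ring all hang from that one atom and ride along as the ring folds.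

Both geometries and energies are those of OrbMol v2, which is a neural network potential.

The drawing leaves several things open. Which of the pair on C7 stands axial in the starting chair, and does an axial group settle which chair lies lower? What shape does the ring fold into when it leaves? Does the puckering deepen along the way? How high is the climb, and where does the ring come to rest?

The chair is the one in which C4 on C7 is equatorial and C3 on C7 is axial. A chair with an axial group need not be the lower of the ring's two chairs. The two minima are a chair and a twist-boat. The ring's puckering amplitude moves from 0.58 Å through 0.57 Å at the top of the barrier to 0.79 Å.

Barriers count from the first minimum, as gas-phase electronic energy, unless noted.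

Leaving the chair takes a barrier of 11.3 kcal/mol in electronic energy, alongside a barrier of 11.2 kcal/mol in free energy at 298 K, low modes after Grimme.

The barrier belongs to a single initial conformer.

The second minimum sits 4.6 kcal/mol above the first in electronic energy. The same profile holds a return barrier of 6.7 kcal/mol in electronic energy. The free energy of the step at 298 K comes to 4.3 kcal/mol.

The potential mimics ωB97M-V/def2-TZVPD.

When you draw this compound, keep both groups on C7 in view, as each one travels with the ring through all three points.

This is the first leg of a ring inversion; the way on to the other chair was not computed.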